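`C[C:5]#[N+:8][CH2-:4].C[C:6](C1OCCO1)=[CH2:9]>>C[C:5]1=[N:8][CH2:4][C@:6](C)(C2OCCO2)[CH2:9]1`

`C[C:5]#[N+:8][CH2-:4].C[C:6](CC#N)=[CH2:9]>>C[C:5]1=[N:8][CH2:4][C@@:6](C)(CC#N)[CH2:9]1`

The two reactions shown share their class: either one, taken from left to right as drawn, is a 1,3-dipolar cycloaddition of a nitrile ylide to an alkene.

Both members start from the same molecule, the nitrile ylide `[CH2-:4][N+:8]#[C:5]C`, in which C5 carries a methyl group and is triply bonded to the positively charged N8, and N8 is bonded to the negatively charged methylene carbon C4. The second molecule on each left-hand side is an alkene whose terminal methylene carbon C9 is doubly bonded to C6, and C6 carries a methyl group. Each right-hand side is one neutral molecule with a five-membered ring that holds one nitrogen atom. In both reactions two bonds form: C5-C9 and C4-C6. C9-C6 drops to a single bond, and the carbon-nitrogen triple bond of the ylide stands as a double bond in the ring. The formal charges of the ylide are gone. The one group changed is the second substituent on C6. The 1,3-dioxolan-2-yl member has there a saturated ring with two oxygen atoms, bonded to C6 through the carbon between those oxygens; the cyanomethyl member has a methylene carbon bonded to C6 and bearing the cyano group. On the left-hand side this group sits on C6 as an alkene carbon, and on the right-hand side it sits on C6 as a ring carbon bonded to C4 and C9.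

The same structures, optimised at B3LYP-D3(BJ)/def2-SVP, are used for both kinds of energy, and the harmonic frequencies come from that level; for both members the reaction energy is taken between the separate, relaxed molecules of the two sides, right-hand side less left-hand side; only the kind of energy changes; level and medium stay B3LYP-D3(BJ)/def2-SVP and the gas phase; lower means more negative or less positive, and a lower member is named only where the two differ by more than 1.0 kcal/mol; zero-point correction means adding, for each molecule, the energy that its harmonic vibrations keep at absolute zero.

In electronic energy the 1,3-dioxolan-2-yl member shows a reaction energy of -72.9 kcal/mol, the cyanomethyl member one of -71.8 kcal/mol: a difference of 1.1 kcal/mol, and the 1,3-dioxolan-2-yl member lies lower.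

In the zero-point-corrected energy, -67.1 kcal/mol is computed as the reaction energy of the 1,3-dioxolan-2-yl member, -66.0 kcal/mol as that of the cyanomethyl member, so that the 1,3-dioxolan-2-yl member lies 1.1 kcal/mol lower.

On paper, the cyanomethyl member's reaction forwards and the 1,3-dioxolan-2-yl member's backwards add up to an exchange, whose energy is the cyanomethyl member's reaction energy less the 1,3-dioxolan-2-yl member's.

The shifts from electronic energy to the zero-point-corrected energy are +5.8 kcal/mol (the 1,3-dioxolan-2-yl member) and +5.8 kcal/mol (the cyanomethyl member); the difference is +1.1 kcal/mol both times: unchanged to the tenth.

Within the class (328 counted pairs from 315 reactions), this change of the kind of energy shifts a reaction energy by 6.1 kcal/mol and the difference within a pair by 0.2 kcal/mol, median sizes; in eight pairs out of ten the difference changes by at most 0.4 kcal/mol; for the 225 pairs that can be ranked in electronic energy, the ranking in the zero-point-corrected energy is the same in 219, reversed in none and too close to call in 6; this pair is one of the pairs counted for the class.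

In the case of one more pair from this class, the difference in electronic energy serves as the estimate in the zero-point-corrected energy, to within 0.4 kcal/mol eight times out of ten; the lower member stays the lower in 219 of 225 pairs that can be ranked; single reaction energies are shifted at least twice as much, 6.1 kcal/mol against 0.2 kcal/mol in the median; the counts compare one setting with the other and give no verdict on the harmonic treatment.

The rule holds exactly here: the difference is the same to the tenth at both settings; the 1,3-dioxolan-2-yl member stays the lower member, in electronic energy and in the zero-point-corrected energy.

How often such an estimate holds was counted on some computed cases of the class; for further cases it may hold less often.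

The electronic reaction energies are better taken from ωB97M-V/def2-TZVP, which on the same geometries gives -79.3 kcal/mol for the 1,3-dioxolan-2-yl member and -78.8 kcal/mol for the cyanomethyl member.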